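Look at the reactant `CN(C)C(=O)[C@H:6]([CH3:3])[Se@:1](C)=[O:2]` with me and read what surrounds the reacting atoms. C6 carries four things: the dimethylamide carbonyl, the methyl group C3, a hydrogen, and the selenium Se1. Se1 in turn holds a methyl group and the oxygen O2. H3 is one of the hydrogens on C3. What has to happen to reach `[CH2:3]=[CH:6]C(=O)N(C)C` and `C[Se:1][OH:2]`? H3-O2 forms, H3-C3 breaks, C6-Se1 breaks, Se1-O2 drops to a single bond, and C3-C6 rises to a double bond. Which atoms take part at the saddle point? Se1, O2, H3, C3 and C6, a ring of five atoms.

Now the question of the hour: how high is the barrier, and which number do you mean when you say that? You need a convention before any energy, and ours is this: barriers are counted from the reactant at its lowest located minimum; unless something else is named they are given in electronic energy, in the gas phase, at ωB97M-V/def2-TZVP//B3LYP-D3(BJ)/def2-SVP. In that convention the climb comes out as a 28.3 kcal/mol barrier in electronic energy above the reactant at its lowest located minimum at ωB97M-V/def2-TZVP//B3LYP-D3(BJ)/def2-SVP in the gas phase.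

What comes next along the kinds of energy? Start with the vibrations at rest: going from electronic energy to electronic energy with zero-point energy at B3LYP-D3(BJ)/def2-SVP in the gas phase lowers the barrier, counted from the reactant at its lowest located minimum, by 3.8 kcal/mol. The saddle point then stands at a 24.5 kcal/mol barrier in electronic energy with zero-point energy above the reactant at its lowest located minimum at ωB97M-V/def2-TZVP//B3LYP-D3(BJ)/def2-SVP in the gas phase. Turn on the thermal terms, and going from electronic energy to enthalpy at B3LYP-D3(BJ)/def2-SVP in the gas phase lowers the barrier, counted from the reactant at its lowest located minimum, by 3.9 kcal/mol. For the free energy, going from electronic energy to free energy (harmonic, 1 atm) at B3LYP-D3(BJ)/def2-SVP in the gas phase lowers the barrier, counted from the reactant at its lowest located minimum, by 4.5 kcal/mol, and you can quote a 23.8 kcal/mol barrier in free energy (harmonic, 1 atm) above the reactant at its lowest located minimum at ωB97M-V/def2-TZVP//B3LYP-D3(BJ)/def2-SVP in the gas phase. And if the low modes are handled after Grimme? The computed value is a 24.3 kcal/mol barrier in free energy (low modes after Grimme, 1 atm) above the reactant at its lowest located minimum at ωB97M-V/def2-TZVP//B3LYP-D3(BJ)/def2-SVP in the gas phase.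

Then the standard state. For a dissolved species the free energy is referred to a fixed concentration of one mole per litre, while a gas is referred to a fixed pressure. With the change of standard state made, you have a 23.8 kcal/mol barrier in free energy (harmonic, 1 M) above the reactant at its lowest located minimum at ωB97M-V/def2-TZVP//B3LYP-D3(BJ)/def2-SVP in the gas phase, and with Grimme's treatment a 24.3 kcal/mol barrier in free energy (low modes after Grimme, 1 M) above the reactant at its lowest located minimum at ωB97M-V/def2-TZVP//B3LYP-D3(BJ)/def2-SVP in the gas phase.

One matter is left: from where do you count? Everything up to now started at the lowest minimum of the reactant. The path that leads back from the saddle point ends in a minimum of its own, and counting from that one the calculation finds a 22.9 kcal/mol barrier in electronic energy above the minimum at the reactant end of the path at ωB97M-V/def2-TZVP//B3LYP-D3(BJ)/def2-SVP in the gas phase.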